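In `C[C@H:6]1[O:3][CH:2]=[C:7]1CC#N>>C/[CH:6]=[C:7](\CC#N)[CH:2]=[O:3]` one bond has to be broken, O3-C6, and no pair of atoms unbonded in the reactant has to be joined. The other three changes fall on bonds present on both sides of the arrow: O3-C2 rises to a double bond, C7-C6 rises to a double bond, and C2-C7 drops to a single bond. The reactant is a four-membered ring, an oxete, made up of C6, O3, C2 and C7, with a double bond between C2 and C7. C6 is the one saturated carbon of the ring: it carries the methyl group and one hydrogen, and it is a stereocentre. C7 carries the side chain, a methylene group joined to the cyano group, and C2 carries one hydrogen. Neither the methyl group nor the side chain takes part in any of the bond changes. Neither structure bears a formal charge, and the step turns one molecule into one isomeric molecule. Drawn with curved arrows, the change needs two arrows and four electrons: one arrow moves the pair of the ring double bond in between C7 and C6, and the other moves the pair of the breaking bond in between O3 and C2. The product is an open chain in which the same four atoms run in the sequence C6, C7, C2, O3, with double bonds at both ends and a single bond in the middle. C2 is now an aldehyde carbon with O3 as its oxygen, and the stereocentre at C6 is gone. As drawn, the methyl group on C6 and the aldehyde carbon C2 stand on opposite sides of the new carbon-carbon double bond. How high is the barrier to this opening? No structure was relaxed in a solvent: each number there rests on single points at the gas-phase geometries and is set against the gas phase; energies are electronic, at B3LYP-D3(BJ)/def2-SVP, the barrier counted from the minimum at the reactant end of the path; 0.5 kcal/mol or less counts as about the same. The calculation finds a barrier of 23.8 kcal/mol in the gas phase for this ring opening. With the conductor-like model, acetonitrile lowers the barrier by 1.7 kcal/mol; toluene lowers it by 0.9 kcal/mol. With SMD, acetonitrile lowers the barrier by 1.4 kcal/mol; toluene lowers it by 0.7 kcal/mol. Which of the two continuum models is used, the conductor-like one or SMD, moves the barrier by no more than 0.5 kcal/mol for either solvent. The charges are IAO charges. The labelled atoms are the four ring atoms of the reactant as drawn, C6, O3, C2 and C7: O3-C6 breaks, O3-C2 rises to a double bond, C7-C6 rises to a double bond, and C2-C7 drops to a single bond. The labelled atoms bear 0.18 e more charge, whatever its sign, at the transition state than at the reactant end of the path. In every 100 steps computed alike whose labelled atoms bear over 0.10 e more charge, signs aside, at the transition state, acetonitrile in the conductor-like model lowers the barrier in 64, raises it in 15 and leaves it about the same in 21: this step belongs to the 64 with the lower barrier; in SMD acetonitrile lowers this step's barrier.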